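The first thought on seeing the structures goes to the step as drawn: `Cl[c:6]1o[cH:4][cH:7][cH:8]1.Fc1cccc([CH:5]=[O:1])c1>>Fc1cccc([C@@H:5]2[C@@H:4]3O[C@@:6](Cl)([CH:8]=[CH:7]3)[O:1]2)c1`. The step drawn here, read from left to right, is a hetero-Diels-Alder reaction of a diene with a heterodienophile. Partner A is `Cl[c:6]1[cH:8][cH:7][cH:4]o1`, which bears C4, C6, C7 and C8, and partner B is `[O:1]=[CH:5]c1cccc(F)c1`, which bears O1 and C5. In partner A, C4 and C6 are the two ring carbons bonded to the ring oxygen, and C6 bears the chlorine. In partner B, C5 is the carbonyl carbon that bears the fluorinated aryl ring, and O1 is its oxygen. Two bonds form, C4-C5 and C6-O1. C5-O1 drops to a single bond, C4-C7 and C8-C6 drop to single bonds, and C7-C8 rises to a double bond. In the product, C6 carries the chlorine, the ring oxygen and O1.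

The forecaster reasoned that the five-membered ring would give up stabilization on addition. It reasoned that the carbonyl group would be a weak partner without an acid to activate it. The chlorine on C6 was thought to leave the diene no more reactive to any notable degree. The forecaster concluded that these factors would set the height of the barrier for an uncatalysed step. The forecaster reasoned that the fluorine on the aryl ring would make C5 a stronger electrophilic site. It reasoned that C4 was the more nucleophilic end of the diene. The forecaster expected C4-C5 to be the shorter forming bond at the transition state. It expected C6-O1 to stay longer because the ring oxygen and the chlorine would stabilize a partial positive charge at C6. The forecaster concluded that the transition state would be central because the forming bonds would still be fairly long and the ring would have only partly lost its planarity.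

The calculation locates a transition state with a single imaginary frequency of 538i cm-1. The path has a single stage. How high is the climb? Unless something else is named, barriers are counted from the separated molecules and given in electronic energy, in the gas phase, at ωB97M-V/def2-TZVP//B3LYP-D3(BJ)/def2-SVP. A first figure is a barrier that comes to 23.6 kcal/mol above the separated molecules, in electronic energy at B3LYP-D3(BJ)/def2-SVP in the gas phase. The figure of reference is a barrier that comes to 24.1 kcal/mol above the separated molecules, in electronic energy at ωB97M-V/def2-TZVP//B3LYP-D3(BJ)/def2-SVP in the gas phase. The blind forecast of 28.0 kcal/mol for the barrier in electronic energy above the separated molecules at ωB97M-V/def2-TZVP//B3LYP-D3(BJ)/def2-SVP in the gas phase proved 3.9 kcal/mol too high. The step as a whole comes with a reaction energy of 1.2 kcal/mol between the separate, relaxed molecules of the two sides, in electronic energy at ωB97M-V/def2-TZVP//B3LYP-D3(BJ)/def2-SVP in the gas phase.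

What does the climb consist of? The calculation assigns 30.4 kcal/mol of electronic energy to distort partner A into its transition-state shape at B3LYP-D3(BJ)/def2-SVP in the gas phase. For the other molecule it assigns 18.8 kcal/mol of electronic energy to distort partner B into its transition-state shape at B3LYP-D3(BJ)/def2-SVP in the gas phase. Beside these stands an electronic interaction energy of -25.5 kcal/mol between the two distorted partners at the transition state at B3LYP-D3(BJ)/def2-SVP in the gas phase. How do the frontier orbitals line up? The gap from the HOMO of partner A to the LUMO of partner B at B3LYP-D3(BJ)/def2-SVP, 4.2 eV, is smaller than the gap from the HOMO of partner B to the LUMO of partner A at B3LYP-D3(BJ)/def2-SVP, 7.3 eV.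

Now the geometry of the two forming bonds. The optimised structure has C4-C5 measuring 1.89 Å at the transition state. The forecast of 2.05 Å for C4-C5 proved 0.16 Å too long. The second forming bond shows C6-O1 measuring 1.96 Å. The forecast of 2.35 Å for C6-O1 proved 0.39 Å too long.

How far has the electronic change gone? By bond order is meant the Wiberg bond order in the IAO basis, by charge the IAO charge, at B3LYP-D3(BJ)/def2-SVP. The forming bonds carry a C4-C5 bond order of 0.58 at the transition state and a C6-O1 bond order of 0.38. The ring bonds of partner A stand at a C7-C8 bond order of 1.64, a C4-C7 bond order of 1.19 and a C8-C6 bond order of 1.19. The carbonyl bond shows a C5-O1 bond order of 1.31. Between the molecules, partner A has given up 0.29 e of charge at the transition state, and partner B has taken up 0.29 e of charge at the transition state. C4-C5 stands at 63% of its change in bond order at the transition state, and C6-O1 stands at 42% of its change in bond order. On average the two forming bonds stand at 52% of their change in bond order. The blind forecast that the transition state would be central holds: the saddle point is central.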